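The bonds to be made in `C[C:4](Cl)=[C:9]=O.O=[C:5]=[CH:6]Br>>C[C@:4]1(Cl)[C:9](=O)[C@H:6](Br)[C:5]1=O` are C4-C5 and C9-C6, while C4-C9 and C6-C5 each drop to a single bond. The step drawn here, read from left to right, is a [2+2] cycloaddition of two ketenes to a cyclobutane-1,3-dione. One ketene, `C[C:4](Cl)=[C:9]=O`, carries a methyl group and a chlorine atom on C4, and C9 is its carbonyl carbon. The other ketene, `O=[C:5]=[CH:6]Br`, carries a hydrogen atom and a bromine atom on C6, and C5 is its carbonyl carbon. The new bond C4-C5 joins the chlorine-bearing carbon to the carbonyl carbon of the other molecule, and the new bond C9-C6 joins the bromine-bearing carbon to the remaining carbonyl carbon. The product `C[C@:4]1(Cl)[C:9](=O)[C@H:6](Br)[C:5]1=O` has a four-membered ring running C4, C9, C6, C5, in which C4 and C6 separate the two carbonyl carbons. C4 and C6 are each drawn as stereocentres. All barriers rest on electronic energies from B3LYP-D3(BJ)/def2-SVP; as its zero a barrier has the separated molecules; the geometries are those optimised in the gas phase, and a solvent model enters by single-point energies on them. This step's barrier is 8.9 kcal/mol in the gas phase and 6.3 kcal/mol in a conductor-like polarizable continuum model of toluene; the shift with the change of medium is -2.6 kcal/mol. In the class as counted, 51 steps, the shifts centre on a median of -2.5 kcal/mol, with eight of ten inside -3.5 kcal/mol to -1.7 kcal/mol; this step belongs to those counted and lies within that span. Where a further step of this class comes in, the barrier in the gas phase less 2.5 kcal/mol serves as the estimate of the one in the conductor-like model of toluene; the margin that goes with the estimate is 1.0 kcal/mol, the span's greatest distance from the median; the margin takes up the spread of the shift: how near a continuum model comes to a real solvent is another matter. For the step at hand, 8.9 kcal/mol less 2.5 kcal/mol gives 6.4 kcal/mol, while the conductor-like model of toluene gives 6.3 kcal/mol; the gap, 0.1 kcal/mol, lies inside the margin; had nothing been taken off, 2.6 kcal/mol would lie between the two.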